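`Cl[C:6]1=[CH:9]C[CH:1]=[CH:5]1.FC(F)(F)[CH:7]=[O:2]>>FC(F)(F)[C@@H:7]1[C@H:9]2C[C@H:1]([CH:5]=[C:6]2Cl)[O:2]1`

`C[C:6]1=[CH:9]C[CH:1]=[CH:5]1.FC(F)(F)[CH:7]=[O:2]>>C[C:6]1=[CH:5][C@H:1]2C[C@@H:9]1[C@@H:7](C(F)(F)F)[O:2]2`

Each of the two reactions drawn here, read from left to right, is a hetero-Diels-Alder reaction of a diene with a heterodienophile.

The single change between the two structures is the group on C6: a chlorine atom in the chloro member, a methyl group in the methyl member. In both members the diene is a cyclopentadiene, a five-membered ring in which C9-C6 and C5-C1 are double bonds and a methylene carbon links C9 to C1. The heterodienophile is trifluoroacetaldehyde, whose carbon C7 carries the trifluoromethyl group and is double-bonded to O2. Two bonds form, C9-C7 and C1-O2. C7-O2 drops to a single bond. C9-C6 drops to a single bond, C5-C1 drops to a single bond, and C6-C5 rises to a double bond. C6 is an inner carbon of the diene and takes part in neither new bond. The group on C6 thus sits on the atom directly bonded to C9, a diene end that bonds to C7. The products are bicyclic: a six-membered ring of C9, C7, O2, C1, C5 and C6, spanned between C9 and C1 by the methylene carbon, with the chloro or methyl group on C6 and the trifluoromethyl group on C7.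

Which barrier is the lower is said only for gaps over 1.0 kcal/mol; the energies in both media rest on the geometries optimised in the gas phase; the zero of both barriers is the separated molecules; every barrier below is an electronic energy at B3LYP-D3(BJ)/def2-SVP. For the chloro member the barrier in the gas phase is 6.1 kcal/mol, for the methyl member it is 3.8 kcal/mol: the methyl member has the lower barrier, by 2.3 kcal/mol. The chloro member's barrier stands at 5.6 kcal/mol and the methyl member's at 3.1 kcal/mol in a conductor-like polarizable continuum model of toluene, a gap of 2.5 kcal/mol with the methyl member as the lower. The chloro member's barrier moves by -0.5 kcal/mol from the gas phase to the conductor-like model of toluene, the methyl member's by -0.7 kcal/mol; the methyl member's barrier less the chloro member's makes a gap of -2.3 kcal/mol before the change and of -2.5 kcal/mol after, a move of 0.2 kcal/mol. Across 1,477 counted pairs of 1,342 reactions in this class, a barrier's move has a median size of 0.6 kcal/mol, a gap's move one of 0.3 kcal/mol, and eight of ten gaps move by no more than 0.7 kcal/mol; where the gap is called in the gas phase, in 1,087 pairs, the order holds in the conductor-like model of toluene in 1,044, turns in none and is too close to call in 43; the class's count takes in this pair too. As for a further pair of this class, take the gap in the gas phase as the estimate of the gap in the conductor-like model of toluene, usually to within 0.7 kcal/mol; a single barrier is another matter: its median move, 0.6 kcal/mol, is at least twice the gap's, 0.3 kcal/mol; what is counted is what the change of medium does to a pair's gap, not the error of the continuum model. With 0.2 kcal/mol, the move of this pair's gap lies within the allowance of 0.7 kcal/mol; the pair's order holds: the methyl member has the lower barrier in the gas phase and in the conductor-like model of toluene.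

How often such an estimate holds was counted on some computed cases of the class; for further cases it may hold less often.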